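`C[c:8]1oc(=O)[cH:7][cH:2][cH:3]1.CO[C:9]#[CH:4]>>CO[C:9]1=[CH:4][C@:8]2(C)OC(=O)[C@H:7]1[CH:2]=[CH:3]2`

`O=c1o[c:8](C(F)(F)F)[cH:3][cH:2][cH:7]1.CO[C:9]#[CH:4]>>CO[C:9]1=[CH:4][C@@:8]2(C(F)(F)F)OC(=O)[C@@H:7]1[CH:2]=[CH:3]2`

One class holds both reactions shown: taken from left to right as drawn, either one is a Diels-Alder reaction of a 2-pyrone with an alkyne.

The methyl member and the trifluoromethyl member share one partner on the left-hand side: an alkyne with a methoxy group on C9 and a hydrogen on C4. The second molecule on that side is, in each member, a pyrone, with C7 next to the carbonyl carbon and C8 next to the ring oxygen; C2 and C3 link C7 to C8. On the right-hand side of each member stands one molecule, a bridged lactone built on a six-membered carbon ring. Two bonds are new there: C7-C9 and C8-C4. No pair of atoms bonded on the left-hand side is parted on the right-hand side; the other changes are changes of bond type. C9-C4, a triple bond on the left, is a double bond on the right. C2-C3 rises to a double bond, while C7-C2 and C3-C8 each drop to a single bond.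

The one group that is changed is the substituent on C8: a methyl group in the methyl member, a trifluoromethyl group in the trifluoromethyl member. On each side it sits directly on an atom whose bonds change. On the left-hand side C8 is bonded to C3, the ring oxygen and the group; on the right-hand side it carries the new C8-C4 bond as well. C7, the other pyrone atom that takes a new bond, carries a hydrogen and no such group.

The structures of reactants and products were optimised once, at B3LYP-D3(BJ)/def2-SVP, and their harmonic frequencies come from that level too; right-hand side less left-hand side, taken between the separate, relaxed molecules of the two sides: that is either member's reaction energy; which member has the lower, that is the more negative, reaction energy is said only for differences above 1.0 kcal/mol; what is compared throughout is the reaction energy at B3LYP-D3(BJ)/def2-SVP in the gas phase; each free energy is that of ideal gases at 1 atm and 298.15 K; both reactions join two molecules into one; the entropy lost with the free motion of two molecules enters only the free energy, with a plus sign.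

The methyl member has a reaction energy of -45.2 kcal/mol in electronic energy, the trifluoromethyl member one of -49.8 kcal/mol; the trifluoromethyl member's reaction energy is the lower of the two, by 4.6 kcal/mol.

In free energy the reaction energy of the methyl member is -26.7 kcal/mol and that of the trifluoromethyl member -31.3 kcal/mol; the two differ by 4.6 kcal/mol, with the trifluoromethyl member the lower.

Subtracting the methyl member's reaction energy from the trifluoromethyl member's gives the energy of a formal exchange: the trifluoromethyl member's reaction forwards, the methyl member's backwards.

The shifts from electronic energy to free energy are +18.5 kcal/mol (the methyl member) and +18.5 kcal/mol (the trifluoromethyl member); the difference is -4.6 kcal/mol both times: unchanged to the tenth.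

The count for this class covers 533 pairs built from 315 reactions: by size, reaction energies shift by 17.9 kcal/mol in the median and differences change by 0.6 kcal/mol; eight in ten differences change by no more than 1.9 kcal/mol; 414 pairs can be ranked in electronic energy, and in free energy the ranking is unchanged in 359, reversed in 2 and lost, as too close, in 53; that count includes this pair.

In the case of one more pair from this class, the difference in electronic energy is kept as the estimate in free energy, with 1.9 kcal/mol either way covering eight cases out of ten; of the 414 ranked pairs the ranking survives in 359; for a single reaction energy the median shift is 17.9 kcal/mol, two times the difference's 0.6 kcal/mol or more; what is measured is the change of the kind of energy, not the error of the harmonic treatment.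

The rule holds exactly here: the difference is the same to the tenth at both settings; in electronic energy as in free energy, the lower reaction energy belongs to the trifluoromethyl member.

How often such an estimate holds was counted on some computed cases of the class; for further cases it may hold less often.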